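Every bond stays in place across this step, and start and end are the same drawing: `O=S(=O)(N[C@H]1CCN(C1=O)[C@H:7]([C:6]([N:2]1[CH2:1][CH2:4][O:5][CH2:8][CH2:3]1)=O)C)c1cc2c(cc(C)cc2)cc1`. The origin of both geometries and energies is a neural network potential named OrbMol v2. Reading the moving part off the drawing, the path runs C3-C8-O5-C4-C1-N2, and N2 is also bonded to C3, giving one ring. O5 sits across that ring from N2. N2 carries the C6 carbonyl, C6 is bonded to C7, and C7 holds a methyl group and the lactam nitrogen. Further out, the lactam ring bears the sulfonamide, which leads to the methyl-bearing naphthalene. What happens here is a morpholine ring moving out of its chair.

The forecaster started from cyclohexane, taking its climb out of the chair and the energy of its twist-boat as the reference. Swapping a methylene for O5 looked like a small saving, since softer torsions around oxygen ought to ease eclipsing, though the shorter C4-O5 and C8-O5 bonds added puckering and kept the twist-boat from getting much cheaper. N2, held almost planar by conjugation with the C6 carbonyl, seemed to flatten that end of the ring and prepay part of the torsional price. Keeping the C1-N2-C6 and C3-N2-C6 framework almost planar through the twist then looked like a small added cost that took back part of that saving. Contacts of the carbonyl oxygen and the C7 substituents with C1 and C3 were judged to change little, with perhaps some relief from the twist. The lactam and naphthalene sulfonamide were treated as spectators sitting away from the ring, apart from weak dispersion contacts. The forecaster therefore settled on a barrier about equal to that of cyclohexane and a twist-boat costing about what it costs in cyclohexane.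

Now for the calculation, atom by atom. The potential was fitted to ωB97M-V with def2-TZVPD. The two minima are a chair and a twist-boat. How far does the ring pucker along the way? The ring's puckering amplitude is 0.57 Å in the chair, 0.59 Å in the transition state and 0.72 Å in the twist-boat. What happens at the amide nitrogen? In the chair the angle sum at N2 is about 360°, at the transition state 359°, in the twist-boat about 360°. What about the turn around the bond joining the ring to its carbonyl? The tilt about C6-N2, counted from flat, is about 15° at the saddle point. Now the energies. Barriers start from the starting form, in gas-phase electronic energy. The climb costs a barrier of 5.8 kcal/mol. The barrier belongs to a single starting conformer. Time for the first verdict. The forecast of 10.0 kcal/mol for the barrier was 4.2 kcal/mol too high. Next stop is the end point. The end lies 3.4 kcal/mol above the start. The same profile gives 2.4 kcal/mol for the reverse step. Time for the second verdict. The guess for the end minus the start, 5.5 kcal/mol, turned out 2.1 kcal/mol too high. A last note on the map. The other chair lies beyond this step and was not calculated.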